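The groups next to the metal come first, and they lead straight to your question of where the hydrogen on cobalt goes: `[CoH:5]<-1(<-[C-]#[O+])(<-[P:3](C)(C)C)(<-[C-]#[O+])<-[CH:1](=[CH2:2]1)c1ncnc2ncn(Cc3ccccc3)c12>>[Co:5](<-[C-]#[O+])([CH2:2][CH2:1]c1c2n(Cc3ccccc3)cnc2ncn1)(<-[P:3](C)(C)C)<-[C-]#[O+]`. At the start Co5 carries trimethylphosphine and two carbon monoxide ligands. Alongside those groups, Co5 holds H5 and, side-on, the alkene C1-C2. C2 is the end carbon of that alkene, with two hydrogens of its own, and C1 is the inner carbon, with one hydrogen and a purine ring system that carries a benzyl group. The step is a hydride shift from cobalt to the inner carbon of a bound alkene. The end drawing shows C2 bonded to Co5 and C1 still carrying the purine ring system, an alkyl chain on cobalt. C1-H5 forms, and Co5-H5 and Co5-C1 pass into an agostic contact. The purine ring system and its benzyl group take no part in this change, and the phosphine and both carbon monoxide groups stay on the metal in both drawings. Behind both energies and geometries stands OrbMol v2, a neural network potential; OrbMol v2 imitates ωB97M-V/def2-TZVPD, and a small network trained at that level on like steps corrected geometries and energies alike.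

Now for what the drawing leaves open. Does H5 part from the metal entirely? It is not drawn, but at the end H5 and C1 are still held by Co5, an agostic contact. How does the alkene lie against the cobalt-hydrogen bond? At the start the alkene lies across the line from Co5 to H5, and at the transition state it is still partly turned. Does the phosphine keep its seat? At the start P3 stands opposite H5 on Co5, and at the end it stands beside H5. Which spin state applies? The complex was treated as a singlet at all three points. What about other arrangements around the metal? Forms with the ligands rearranged were not computed. And what about the purine ring system? No other reactive group of the molecule was examined.

Next, read the geometry one contact at a time, with the travelling hydrogen as your first stop. At the start Co5-H5 is 1.46 Å, at the transition state 1.49 Å, at the end 1.75 Å. C1-H5 is 1.57 Å at the saddle and 1.16 Å at the end. Then turn to the carbons, starting with the one that receives H5. Co5-C1 passes from 2.07 Å at the start to 2.08 Å in the transition state and to 2.23 Å at the end. C1-C2 is 1.40 Å at the start, 1.42 Å in the transition structure and 1.51 Å at the end, and at the transition state Co5-C2 is 2.04 Å, at the end 1.96 Å. The phosphine comes next. Co5-P3 runs from 2.25 Å through 2.17 Å at the saddle point to 2.20 Å. Two angles complete the picture of the moving hydrogen. At the saddle point the angle Co5-H5-C1 comes to 86°, and the angle C2-Co5-H5 is 84° at the transition state.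

Last come the energies, which give the shape of the whole path. Energies are gas-phase electronic energy, measured from the starting form. The path passes through a saddle point 15.2 kcal/mol above the start. The path was followed from one starting conformer. Counted from the start, the final form is 8.8 kcal/mol higher, and the end form faces a return barrier of 6.4 kcal/mol. The electronic energies include no zero-point energy, while a hydrogen moves in this step. Which carbon ends on cobalt was set by the drawing and not found by the calculation.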